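In `C[C-:4]([CH:8]=[CH2:2])[N+:5]#[C:3]c1ccncc1>>C[C:4]1=[CH:8][CH2:2][C:3](c2ccncc2)=[N:5]1`, no bond has to break outright, and the one bond to be made is C3-C2. As drawn, from left to right, this step is a 1,5-electrocyclisation of a C-vinyl nitrile ylide. What else must change in the drawing? C8-C2 drops to a single bond, C4-C8 rises to a double bond, and C3-N5 is drawn triple on the left and double on the right. C4-N5 is drawn single on both sides. C4 bears a methyl group, and C3 bears the pyridine ring. The product is a five-membered ring carrying both groups.

Three things have to be known: how close C3 and C2 stand at the saddle point, how much of each change has happened there, and what the passage costs. Take the distance. The optimised structure has a C3-C2 distance of 2.45 Å at the transition state, against a C3-C2 distance of 1.51 Å at the product end of the path. A distance leaves open how much bond is present. By bond order is meant the Wiberg bond order in the IAO basis, by charge the IAO charge, at B3LYP-D3(BJ)/def2-SVP. The calculation finds a bond order of 0.30 for C3-C2 at the transition state, and C3-C2 stands at 24% of its change in bond order.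

What of the bonds in the chain between the two ends? The transition state has a bond order of 1.60 for C8-C2 and a bond order of 1.30 for C4-C8. On the nitrogen side stand a bond order of 1.86 for C3-N5 and a bond order of 1.39 for C4-N5.

Does either end of the new bond carry a changed charge by this point? For C3 the calculation pairs a charge of -0.02 e on C3 at the reactant end of the path with a charge of 0.03 e on C3 at the transition state. For C2 it pairs a charge of -0.30 e on C2 at the reactant end of the path with a charge of -0.32 e on C2 at the transition state.

Where, then, does this point lie between reactant and product? This is an early transition state, and the path has a single stage.

How high is the climb, and where does the step end? The level is B3LYP-D3(BJ)/def2-TZVP//B3LYP-D3(BJ)/def2-SVP in the gas phase, the energies are given in electronic energy and a barrier is counted from the minimum at the reactant end of the path, unless something else is named. The climb comes out as a 10.1 kcal/mol barrier in electronic energy above the minimum at the reactant end of the path at B3LYP-D3(BJ)/def2-TZVP//B3LYP-D3(BJ)/def2-SVP in the gas phase. The step ends with a reaction energy of -44.3 kcal/mol in electronic energy between the minima at the two ends of the path at B3LYP-D3(BJ)/def2-TZVP//B3LYP-D3(BJ)/def2-SVP in the gas phase. With the geometries unchanged, a better level, ωB97M-V/def2-TZVP, gives this step a reaction energy of -54.3 kcal/mol.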